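Every bond stays in place, and the start and the end are drawn alike. I have one molecule, a fluoroindole bonded to a hydroxynaphthalene: `[OH:9][c:6]1ccc2ccc[cH:8][c:7]2[c:1]1-[c:4]1[c:2]2c([nH][cH:10]1)ccc([cH:5]2)F`. The moving part is C1-C4, the bond between the ring systems. What happens here is a turn around the bond linking two aromatic rings, through the plane. Next to the axis, C7 belongs to a fused ring, C6 bears a hydroxy group, C10 bears a hydrogen and C2 belongs to a fused ring. The origin of the geometries and energies is OrbMol v2, a neural network potential.

The forecaster pictured the two ring systems at the start as well turned from each other yet short of a right angle, with the five-membered ring splaying its neighbours outward and leaving room for some overlap, while the hydroxy hydrogen leaned toward the electron-rich indole face. The forecaster judged the specified passage the harder of the two, for it paired the bulkiest flanks: H8 had to pass H5, while the hydroxy group met only H10. That contact between H8 and H5 was taken to dominate the barrier, with relief expected from both rings bending out of plane, the angles at C1 and C4 opening and the central bond stretching. The splay of the five-membered ring was thought to make this contact milder than in a pair of six-membered rings. The hydroxy side looked cheap, perhaps even a slight gain from a weak contact with H10, and the fluorine looked too remote to matter much. On those grounds the forecaster committed to a substantial barrier.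

Now I open the calculation and walk to the top. At the transition state C6 faces C10 and C7 faces C2. The dihedral angle C6-C1-C4-C2 measures 170° in the transition structure. I take the two edges in turn. Where C6 passes C10, O9···H10 closes to 2.05 Å at the saddle. On the edge where C7 faces C2, the closest contact at the transition state is H8···H5 at 1.61 Å. Then I read the frame. The twist of one ring against the other reads 17° in the transition structure, against about 60° before the turn and about 60° after the turn. Before the turn the angle C1-C4-C2 is 127°, at the saddle point 138°, after the turn 127°. Before the turn C1-C4 is 1.48 Å, at the saddle point 1.50 Å, after the turn 1.48 Å. The potential approximates ωB97M-V/def2-TZVPD. I put the energies on one scale. Numbers mean gas-phase electronic energy, measured from the first minimum. The path carries a climb of 20.9 kcal/mol to the saddle point. The path started from a single initial conformer. I hold the forecast against the result. For the barrier the forecast came to 23.0 kcal/mol, 2.1 kcal/mol too high. For the twist at the start the guess came to 62°, about 2° too wide. I compare the two ends. The end minus the start is 0.0 kcal/mol, too little to call one the lower. One route stays on my list. The passage with C6 facing C2 was not computed.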